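`CC(C)(c1ccc(Br)cc1)[S@H+:2][SiH2-:9]`

I look at the drawing and name what sits where. S2 carries three groups: a tertiary carbon, the hydrogen H2 and the silicon Si9. That carbon bears two methyl groups and a benzene ring, and the ring has bromine para to the point of attachment. Si9 carries two further hydrogens. Sulfur has a formal plus charge, and silicon has a formal minus charge. Here is the step: `CC(C)(c1ccc(Br)cc1)[S@H+:2][SiH2-:9]>>CC(C)(c1ccc(Br)cc1)[S:2][SiH3:9]`. The step drawn here, read from left to right, is a shift of a hydrogen from sulfur to silicon in the Lewis adduct of a silylene with a single thiol molecule, the second half of the insertion into the S-H bond, computed in the gas phase. I read the change off the two sides. Si9-H2 forms. S2-H2 breaks. The formal charges are gone on the right.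

Now I put my questions. How high is the saddle point between these two ends? What happens to that height when I change the kind of energy? From which minimum do I count it? Where does the step lead?

I fix my terms before I take any energy. The setting, unless another is named: electronic energy, ωB97M-V/def2-TZVP//B3LYP-D3(BJ)/def2-SVP, the gas phase, with a barrier measured from the reactant at its lowest located minimum. I commit to bare electronic energy as my start, and the calculation finds a 20.6 kcal/mol barrier at ωB97M-V/def2-TZVP//B3LYP-D3(BJ)/def2-SVP in the gas phase, in electronic energy, above the reactant at its lowest located minimum.

Next term. Zero-point energy is the vibrational energy that a molecule keeps even at absolute zero. With it included, I have an 18.4 kcal/mol barrier at ωB97M-V/def2-TZVP//B3LYP-D3(BJ)/def2-SVP in the gas phase, in electronic energy with zero-point energy, above the reactant at its lowest located minimum. Enthalpy is my next stop, and there I find an 18.3 kcal/mol barrier at ωB97M-V/def2-TZVP//B3LYP-D3(BJ)/def2-SVP in the gas phase, in enthalpy, above the reactant at its lowest located minimum. I can read those two terms as shifts too. The barrier, counted from the reactant at its lowest located minimum, falls by 2.2 kcal/mol when electronic energy with zero-point energy takes the place of electronic energy at B3LYP-D3(BJ)/def2-SVP in the gas phase. The barrier, counted from the reactant at its lowest located minimum, falls by 2.3 kcal/mol when enthalpy takes the place of electronic energy at B3LYP-D3(BJ)/def2-SVP in the gas phase.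

Free energy comes next, and I note an 18.7 kcal/mol barrier at ωB97M-V/def2-TZVP//B3LYP-D3(BJ)/def2-SVP in the gas phase, in free energy (harmonic, 1 atm), above the reactant at its lowest located minimum. I change the standard state and write down an 18.7 kcal/mol barrier at ωB97M-V/def2-TZVP//B3LYP-D3(BJ)/def2-SVP in the gas phase, in free energy (harmonic, 1 M), above the reactant at its lowest located minimum. I turn to the low modes. Their treatment gives an 18.6 kcal/mol barrier at ωB97M-V/def2-TZVP//B3LYP-D3(BJ)/def2-SVP in the gas phase, in free energy (low modes after Grimme, 1 atm), above the reactant at its lowest located minimum. The other standard state gives an 18.6 kcal/mol barrier at ωB97M-V/def2-TZVP//B3LYP-D3(BJ)/def2-SVP in the gas phase, in free energy (low modes after Grimme, 1 M), above the reactant at its lowest located minimum.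

That settles the kinds of energy, so I move to the starting point of the count. The drawing shows one species on the left. The minimum at the reactant end of the path is a starting point of its own. I go back to electronic energy and count from there. The calculation places a 19.7 kcal/mol barrier at ωB97M-V/def2-TZVP//B3LYP-D3(BJ)/def2-SVP in the gas phase, in electronic energy, above the minimum at the reactant end of the path.

Last question: where does the step lead? I note a -44.1 kcal/mol reaction energy at B3LYP-D3(BJ)/def2-SVP in the gas phase, in electronic energy, between the minima at the two ends of the path. I also note a -46.0 kcal/mol reaction energy at ωB97M-V/def2-TZVP//B3LYP-D3(BJ)/def2-SVP in the gas phase, in electronic energy, between the minima at the two ends of the path.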